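The forecaster saw two drawn structures, the list of bonds that change, the method and the medium. It saw no energy, no distance and no bond order from the calculation. The open chain is `C=[C:9]=[C:1](O)/[N:2]=[C:7](/N)O`, and the ring compound is `C=[C:9]1[C:1](O)=[N:2][C:7]1(N)O`.

What can be read off the drawings? In the reactant C9 is the middle carbon of an allene, doubly bonded to a terminal methylene group on one side and to C1 on the other. C1 bears a hydroxyl group and is singly bonded to N2. N2 is doubly bonded to C7, which carries an amino group and a hydroxyl group. In the product C7-C9 is a new bond, so a ring of four atoms closes: C9, C1, N2 and C7. C1-C9 drops to a single bond, C1-N2 rises to a double bond, and C7-N2 drops to a single bond. The methylene group stays doubly bonded to C9, now outside the ring, and C7 ends with four single bonds.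

How high would the barrier be? The forecaster reasoned that closing a small ring from an open conjugated chain is demanding and gives up conjugation. It thought that the amino and hydroxyl groups on C7 and the second π system of the allene at C9 would ease the closure. It expected the cost of the ring to outweigh these helps.

How long would the new bond be at the saddle point, and where would the saddle point lie? The forecaster expected a C7-C9 contact still short of a full bond but already interacting. It judged that the geometry would look neither clearly like the reactant nor clearly like the product, so it guessed a central transition state.

Now the calculation, beginning with the geometry. At the saddle point the reacting atoms form a ring of four atoms, and the optimised structure has a single imaginary frequency of 406i cm-1. As for the course of the path, the path runs in one stage. The closing contact appears as a C7-C9 distance of 2.23 Å at the transition state, against a C7-C9 distance of 1.56 Å at the product end of the path. On this length, the blind forecast of 2.15 Å for C7-C9 at the transition state is 0.08 Å shorter than the calculated value and counts as a hit.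

What does the climb cost? A convention is needed for that: energies are given in electronic energy at ωB97M-V/def2-TZVP//B3LYP-D3(BJ)/def2-SVP in the gas phase, unless something else is named, and a barrier is counted from the minimum at the reactant end of the path. The closure meets a barrier in electronic energy above the minimum at the reactant end of the path at ωB97M-V/def2-TZVP//B3LYP-D3(BJ)/def2-SVP in the gas phase that comes to 30.5 kcal/mol. The blind forecast of 32.0 kcal/mol for the barrier in electronic energy above the minimum at the reactant end of the path at ωB97M-V/def2-TZVP//B3LYP-D3(BJ)/def2-SVP in the gas phase lies 1.5 kcal/mol over the calculated value and counts as a hit. Between the two minima the calculation finds a reaction energy of 1.6 kcal/mol in electronic energy between the minima at the two ends of the path at ωB97M-V/def2-TZVP//B3LYP-D3(BJ)/def2-SVP in the gas phase.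

How far have the four bonds come at the saddle point? One note on terms: charges are IAO charges and bond orders are Wiberg bond orders in the IAO basis, at B3LYP-D3(BJ)/def2-SVP. The new bond shows a bond order of 0.34 for C7-C9 at the transition state, and C7-C9 has made 35% of its change in bond order. Around the ring stand a bond order of 1.17 for C1-C9, a bond order of 1.50 for C1-N2 and a bond order of 1.13 for C7-N2. The two carbons that join carry -0.21 e on C9 at the reactant end of the path and -0.34 e on C9 at the transition state. For the other carbon the values are 0.48 e on C7 at the reactant end of the path and 0.49 e on C7 at the transition state. Regarding the place of the saddle point along the path, the blind forecast that the transition state would be central does not hold: the transition state is early.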